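Two bonds change in the step `CC(=CCC[C@@H](C)[N:4]1C[C@]2(C)C(C([C@@H](O)CC2)(C)C)=CC1)C.C=C[CH2:6][Br:5]>>C=C[CH2:6][N@+:4]1([C@H](C)CCC=C(C)C)CC=C2C(C)(C)[C@@H](O)CC[C@]2(C)C1.[Br-:5]`: N4-C6 forms and C6-Br5 breaks. The drawing shows an SN2 attack on an alkyl halide by a tertiary amine. In the substrate N4 is a ring nitrogen bonded to three carbons and carrying no charge; in the product it bears four carbons and a formal positive charge, and Br5 stands alone as bromide. C6 is the methylene carbon of the allyl bromide, and in the product it is bonded to N4. One saddle point lies between these two sides. How high is it, in which kind of energy is that height quoted, and from which zero is it counted?

Values are gas-phase electronic energy, measured from the separate molecules, if nothing else is said. Behind both geometries and energies stands a neural network potential, OrbMol v2. Bare electronic energy comes first. The two reactants face an 18.7 kcal/mol barrier, in electronic energy, above the separate molecules. Free energy is the next kind on hand. The treatment of low modes after Grimme gives each vibration an entropy between that of a harmonic oscillator and that of a free rotor, the softer the vibration the closer to the rotor, while zero-point energy and enthalpy stay harmonic. With this treatment the same saddle point carries a 34.1 kcal/mol barrier, in free energy (low modes after Grimme, 298 K, 1 atm), above the isolated molecules. Free energy instead of electronic energy lifts the barrier from the separate molecules by 15.4 kcal/mol. One initial conformer stands behind the barrier.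

Where does the count begin? A pair of partners offers two zeros: the molecules apart, and the minimum that the two form with each other. The second zero gives a 26.8 kcal/mol barrier, in electronic energy, above the complex of both partners. The electronic barrier is 8.1 kcal/mol higher from the complex of the two partners than from the isolated molecules. Free energy on this second zero comes to a 29.2 kcal/mol barrier, in free energy, above the complex of both partners. The potential stands in for ωB97M-V with def2-TZVPD.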